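`C/[N+:8]([O-:7])=[CH:3]/c1ccc(Cl)cc1.N#CC[C:4]#[CH:5]`

On the left, the nitrone has a para-chlorophenyl group and a hydrogen on C3, and a methyl group and O7 on N8, with C3-N8 drawn double. The alkyne has a hydrogen on C5 and a cyanomethyl group on C4, with C4-C5 drawn triple. The whole step is drawn as `C/[N+:8]([O-:7])=[CH:3]/c1ccc(Cl)cc1.N#CC[C:4]#[CH:5]>>C[N:8]1[O:7][CH:5]=[C:4](CC#N)[C@H:3]1c1ccc(Cl)cc1`.

As drawn, from left to right, this step is a 1,3-dipolar cycloaddition of a nitrone to an alkyne.

Which bonds have to change? C3-C4 and O7-C5 form and close a ring of five atoms, C3-N8 drops to a single bond, and C4-C5 drops to a double bond.

What would one expect from the structures alone? The forecaster reasoned that the aryl ring on C3 must partly decouple in the transition state, which should raise the barrier. A terminal alkyne should be a poorer partner than an activated alkene. For the whole step, the forecaster reasoned that two pi bonds are traded for two sigma bonds. The forecaster expected a downhill step because the product keeps a strong double bond. The forecaster judged that the lost aryl conjugation and the weak nitrogen-oxygen bond should temper the gain.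

How high is the barrier? Energies are given in electronic energy at ωB97M-V/def2-TZVP//B3LYP-D3(BJ)/def2-SVP in the gas phase and a barrier is counted from the separated molecules, unless something else is named. The calculation arrives at a barrier that comes to 12.3 kcal/mol above the separated molecules, in electronic energy at ωB97M-V/def2-TZVP//B3LYP-D3(BJ)/def2-SVP in the gas phase. The blind forecast of 16.0 kcal/mol for the barrier in electronic energy above the separated molecules at ωB97M-V/def2-TZVP//B3LYP-D3(BJ)/def2-SVP in the gas phase proved 3.7 kcal/mol too high.

What happens to that figure when the vibrations enter? The first correction brings a barrier that comes to 13.4 kcal/mol above the separated molecules, in electronic energy with zero-point energy at ωB97M-V/def2-TZVP//B3LYP-D3(BJ)/def2-SVP in the gas phase. Next comes a barrier that comes to 12.9 kcal/mol above the separated molecules, in enthalpy at ωB97M-V/def2-TZVP//B3LYP-D3(BJ)/def2-SVP in the gas phase.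

And the free energy? As a measure of activation, it is the difference between the saddle point and the starting molecules at a given temperature and standard state, and it enters the rate constant. The saddle point stands at a barrier that comes to 26.2 kcal/mol above the separated molecules, in free energy (harmonic, 1 atm) at ωB97M-V/def2-TZVP//B3LYP-D3(BJ)/def2-SVP in the gas phase. Treating the low modes differently yields a barrier that comes to 27.1 kcal/mol above the separated molecules, in free energy (low modes after Grimme, 1 atm) at ωB97M-V/def2-TZVP//B3LYP-D3(BJ)/def2-SVP in the gas phase. With the standard state changed as well, the step has a barrier that comes to 25.3 kcal/mol above the separated molecules, in free energy (low modes after Grimme, 1 M) at ωB97M-V/def2-TZVP//B3LYP-D3(BJ)/def2-SVP in the gas phase.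

Does the choice of method move the barrier on fixed structures? Keeping the structures of the saddle point and of the minima on both sides as B3LYP-D3(BJ)/def2-SVP gave them, the barrier in electronic energy above the separated molecules in the gas phase is 8.0 kcal/mol at B3LYP-D3(BJ)/def2-SVP, 17.2 kcal/mol at B3LYP/6-31G(d), 7.0 kcal/mol at B3LYP-D3(BJ)/6-31G(d), 6.5 kcal/mol at PBE0-D3(BJ)/def2-SVP and 12.3 kcal/mol at ωB97M-V/def2-TZVP.

What does a continuum medium do to it? The barrier, counted from the separated molecules, rises by 2.9 kcal/mol on the way from the gas phase into a conductor-like polarizable continuum model of toluene, at B3LYP-D3(BJ)/def2-SVP, in electronic energy, and the barrier, counted from the separated molecules, rises by 5.6 kcal/mol on the way from the gas phase into a conductor-like polarizable continuum model of acetonitrile, at B3LYP-D3(BJ)/def2-SVP, in electronic energy.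

Where does the step lead? The path has a reaction energy of -40.8 kcal/mol between the minima at the two ends of the path, in electronic energy at ωB97M-V/def2-TZVP//B3LYP-D3(BJ)/def2-SVP in the gas phase. The two sides have a reaction energy of -50.0 kcal/mol between the separate, relaxed molecules of the two sides, in electronic energy at ωB97M-V/def2-TZVP//B3LYP-D3(BJ)/def2-SVP in the gas phase. The blind forecast of -41.0 kcal/mol for the reaction energy in electronic energy between the separate, relaxed molecules of the two sides at ωB97M-V/def2-TZVP//B3LYP-D3(BJ)/def2-SVP in the gas phase proved 9.0 kcal/mol too high.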